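Look at what is drawn, before any number. Here is the dimethoxyboryl reaction: `CC/[CH:9]=[N+:4](/C)[O-:3].COB(OC)[C:7]#[CH:1]>>CC[C@@H:9]1[N:4](C)[O:3][CH:1]=[C:7]1B(OC)OC`. On the nitrone side, C9 carries an ethyl group and a hydrogen, and N4 carries a methyl group and O3. On the alkyne side, C1 is the terminal carbon with its hydrogen, and C7 carries the dimethoxyboryl group. The second reaction keeps the same nitrone and pairs it with a different alkyne: `[CH:1]#[C:7]c1cccnc1`. What has changed? One group, the one on C7, where a 3-pyridyl ring now stands. And where does that group sit relative to the reacting atoms? Directly on one of them: C7 is an atom that gets a new bond, C9-C7, and O3-C1 closes the ring. In the same step C9-N4 drops to a single bond, and C1-C7 drops from a triple to a double bond.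

What would you predict from the structures alone? The forecaster reasoned that the vacant orbital on boron would pull the alkyne's empty frontier orbital down strongly. It expected that orbital to have its larger lobe on C1, the carbon that O3 attacks. It expected the 3-pyridyl ring to lower that orbital much less. The forecaster judged that the two groups would be roughly comparable beside the ethyl group on C9. The forecaster expected the dimethoxyboryl member to have the lower barrier and guessed a size for the gap.

Now the barriers. Unless something else is named, barriers are counted from the separated molecules and given in electronic energy, in the gas phase, at ωB97M-V/def2-TZVP//B3LYP-D3(BJ)/def2-SVP. The blind forecast that the dimethoxyboryl member would have the lower barrier holds: the barrier in electronic energy above the separated molecules at ωB97M-V/def2-TZVP//B3LYP-D3(BJ)/def2-SVP in the gas phase for the dimethoxyboryl member, 10.5 kcal/mol, is lower than that for the 3-pyridyl member, 13.8 kcal/mol. As for the size of the gap, the blind forecast of 4.0 kcal/mol for the gap by which the dimethoxyboryl member would lie below the other, both barriers taken in electronic energy above the separated molecules at ωB97M-V/def2-TZVP//B3LYP-D3(BJ)/def2-SVP in the gas phase, came out 0.7 kcal/mol too large, which counts as a hit. Read from one member to the other, the barrier in electronic energy above the separated molecules at ωB97M-V/def2-TZVP//B3LYP-D3(BJ)/def2-SVP in the gas phase of the 3-pyridyl member lies 3.3 kcal/mol above that of the dimethoxyboryl member.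

Now go to the transition states, and start at C7, the atom that carries the changed group. The bond orders are of Wiberg's kind, in the IAO basis and the charges are IAO charges, at B3LYP-D3(BJ)/def2-SVP. The charge on C7 at the transition state of the 3-pyridyl member, -0.12 e, is more positive than that at the transition state of the dimethoxyboryl member, -0.24 e. What about the other reacting atoms and the two forming bonds? The two members are about the same in the mean share of their change in bond order that the two forming bonds have made, the charge on C9, the charge on O3, the charge on C1 and the synchronicity, all at the transition state. And where on the path do the two saddle points stand? The transition state is early in both members. Where does the step end? The reaction energy in electronic energy between the separate, relaxed molecules of the two sides at ωB97M-V/def2-TZVP//B3LYP-D3(BJ)/def2-SVP in the gas phase for the dimethoxyboryl member, -47.9 kcal/mol, is higher than that for the 3-pyridyl member, -49.4 kcal/mol. Finally, look back at the barriers: the barrier in electronic energy above the separated molecules at B3LYP-D3(BJ)/def2-SVP in the gas phase for the dimethoxyboryl member, 6.1 kcal/mol, is lower than that for the 3-pyridyl member, 9.0 kcal/mol.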